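Let us begin with what you can read straight off the drawing. Here is the reaction: `C[CH:9]([CH3:6])[S@@+:7](C)[CH-:5]c1ccc([N+](=O)[O-])cc1>>C[CH:9]=[CH2:6].C[S:7][CH2:5]c1ccc([N+](=O)[O-])cc1`. Start at C5. It carries the formal negative charge, and it bears one hydrogen and a benzene ring with a nitro group at the para position. Its other neighbour is S7, which carries the formal positive charge. S7 holds three carbons: C5, a methyl group and C9. Now go one atom further out. C9 bears a methyl group and C6, and C6 is a second methyl group, one of whose hydrogens is named H6.

Now compare the two sides of the arrow. What has to change? The H6-C6 bond breaks, the H6-C5 bond forms, C9-S7 breaks, and C6-C9 rises to a double bond. That makes two bonds that break and one that forms. On the right you find S7 with its methyl group and C5, which is now a methylene group bearing the ring.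

As drawn, from left to right, this step is an alpha',beta elimination of a free sulfonium ylide over five centres, the ylide carbon taking the beta hydrogen, giving an alkene and a sulfide.

The drawing leaves you with things to ask, and we will take them one at a time as we walk along the path. The setting, unless another is named: electronic energy, B3LYP-D3(BJ)/def2-SVP, the gas phase, with a barrier measured from the minimum at the reactant end of the path. Also, by bond order is meant the Wiberg bond order in the IAO basis.

Look at H6, at C5 and at the C9-S7 bond. 26% of the way along the stretch of the path in which the bonds change, the electronic energy at B3LYP-D3(BJ)/def2-SVP in the gas phase lies 8.3 kcal/mol above the minimum at the reactant end of the path; H6-C5 measures 2.14 Å (bond order 0.06), H6-C6 measures 1.12 Å (0.89), C9-S7 measures 2.19 Å (0.59).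

Keep your eye on the same atoms. Where does the transition state lie? The transition state is reached at 59% of the stretch of the path in which the bonds change. How high is the barrier? The calculation gives a barrier that comes to 14.6 kcal/mol in electronic energy above the minimum at the reactant end of the path at B3LYP-D3(BJ)/def2-SVP in the gas phase. Beside it stands a barrier that comes to 24.8 kcal/mol in electronic energy above the minimum at the reactant end of the path at ωB97M-V/def2-TZVP//B3LYP-D3(BJ)/def2-SVP in the gas phase.

How far have the bonds come at the transition state? Early or late is judged here by the bond orders: on average the three forming and breaking bonds have come 42% of their way at the transition state (early under 40%, late over 60%), which makes it central; the place on the way, in per cent of the stretch, is a second measure.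

Now turn to H6 alone, the atom that has to pass from one carbon to the other. Do H6-C6 and H6-C5 change together, or one after the other? Along the path H6-C6 and H6-C5 change together. Along the path the bonds change in one stage.

Go on along the path and look once more at H6, at C6 and at S7. 96% of the way along the stretch of the path in which the bonds change, the electronic energy at B3LYP-D3(BJ)/def2-SVP in the gas phase lies 10.4 kcal/mol below the minimum at the reactant end of the path; H6-C5 measures 1.11 Å (bond order 0.88), H6-C6 measures 2.05 Å (0.04), C9-S7 measures 2.80 Å (0.06).

At 96% of that stretch the path is not yet at its end: the energy there lies 10.2 kcal/mol above the minimum at the product end of the path. The whole step has a -20.6 kcal/mol reaction energy in electronic energy between the minima at the two ends of the path at B3LYP-D3(BJ)/def2-SVP in the gas phase.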